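We start at the reactant end of the path, with the two partners written on the board: `c1ccc([N-:2][N+:6]#[CH:1])cc1.C[C:7]#[C:3]c1ccoc1>>C[c:7]1[n:2](-c2ccccc2)[n:6][cH:1][c:3]1-c1ccoc1`. As drawn, from left to right, this step is a 1,3-dipolar cycloaddition of a nitrile imine to an alkyne.

Let us read the left side atom by atom. In `c1ccc([N-:2][N+:6]#[CH:1])cc1` the phenyl ring stands on N2, which bears the formal negative charge; N2 is joined to N6, which bears the formal positive charge; and N6 is joined by a triple bond to C1, which carries one hydrogen. In `C[C:7]#[C:3]c1ccoc1` the triple bond runs between C7, which carries the methyl group, and C3, which carries the furan ring.

Now the right side, `C[c:7]1[n:2](-c2ccccc2)[n:6][cH:1][c:3]1-c1ccoc1`. Here C1, C3, N2, N6 and C7 stand in a five-membered ring, with the phenyl group on N2, the methyl group on C7 and the furan ring on C3. Comparing the two sides, we see two new bonds: C1-C3 forms, and N2-C7 forms. C1-N6 and C3-C7 are drawn as triple bonds on the left and as ring bonds on the right. The phenyl group and the furan ring take no part in the drawn changes.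

We need two conventions on the board. For the energies, read every energy as electronic energy at B3LYP-D3(BJ)/def2-SVP in the gas phase unless the sentence names something else, and every barrier as measured from the complex of the two partners. For the bonds, by bond order is meant the Wiberg bond order in the IAO basis.

Where does the transition state lie? The transition state is reached at 19% of the stretch of the path in which the bonds change. Our eyes go to the atoms C1 and C3, and to N2 and C7. The point at 19% of the stretch of the path in which the bonds change has an electronic energy at B3LYP-D3(BJ)/def2-SVP in the gas phase of 14.6 kcal/mol above the complex of the two partners, with 2.27 Å for C1-C3 (bond order 0.24), 2.52 Å for N2-C7 (0.16).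

How high is the barrier? The calculation gives a 14.6 kcal/mol barrier at B3LYP-D3(BJ)/def2-SVP in the gas phase, in electronic energy, above the complex of the two partners, and beside it stands a 16.0 kcal/mol barrier at ωB97M-V/def2-TZVP//B3LYP-D3(BJ)/def2-SVP in the gas phase, in electronic energy, above the complex of the two partners.

How far have the two forming bonds come at the transition state? Early or late is judged here by the bond orders: on average the two forming bonds have come 16% of their way at the transition state (early under 40%, late over 60%), which makes it early; the place on the way, in per cent of the stretch, is a second measure. The path has a single stage.

Down the board we now take the same four atoms, C1, C3, N2 and C7. The point at 76% of the stretch of the path in which the bonds change has an electronic energy at B3LYP-D3(BJ)/def2-SVP in the gas phase of 40.6 kcal/mol below the complex of the two partners, with 1.48 Å for C1-C3 (bond order 1.10), 1.84 Å for N2-C7 (0.85). From the point at 76% of that stretch the energy has 54.6 kcal/mol yet to fall to the minimum at the product end of the path. For the whole step we have a -95.2 kcal/mol reaction energy at B3LYP-D3(BJ)/def2-SVP in the gas phase, in electronic energy, between the minima at the two ends of the path.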